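Student: What has to happen for this nitrile ylide and this alkyne to give a ring, and how high is the barrier?

Tutor: Two bonds have to be made in `[CH:8]#[N+:3][CH2-:4].COc1cccc([C:9]#[CH:7])c1>>COc1cccc([C:9]2=[CH:7][CH2:4][N:3]=[CH:8]2)c1`, namely C8-C9 and C4-C7, and the drawing shows none that breaks outright. Let us read the two partners one at a time. The ylide `[CH:8]#[N+:3][CH2-:4]` is a chain of three heavy atoms: C8 carries one hydrogen and a triple bond to N3, N3 carries the formal plus charge, and C4 is a methylene end with the formal minus charge. The alkyne `COc1cccc([C:9]#[CH:7])c1` has a terminal carbon, C7, that carries one hydrogen, and an inner carbon, C9, that is joined to a benzene ring; a methoxy group stands on that ring, meta to the alkyne. So each end of the ylide meets one carbon of the alkyne: C8 bonds to C9 and C4 bonds to C7. C9-C7 and C8-N3 are each a triple bond on the left of the arrow and a double bond on the right. The product `COc1cccc(C2=CCN=C2)c1` holds a five-membered ring with one nitrogen in it, and the methoxy-bearing benzene ring hangs on that ring.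

The step drawn here, read from left to right, is a 1,3-dipolar cycloaddition of a nitrile ylide to an alkyne.

The drawing stops at the bonds; the energies and lengths come from the calculation. Numbers need a convention: unless something else is named, an energy here is an electronic energy at B3LYP-D3(BJ)/def2-SVP in the gas phase, and a barrier is counted from the complex of the two partners. One more convention: bond orders are Wiberg bond orders in the IAO basis.

Keep your eye on the atom pairs C8 with C9 and C4 with C7, the ones that end up bonded. 2% into the stretch of the path in which the bonds change, the electronic energy at B3LYP-D3(BJ)/def2-SVP in the gas phase stands at 10.1 kcal/mol above the complex of the two partners; C8-C9 is 2.77 Å long (bond order 0.05), C4-C7 is 2.69 Å long (0.06).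

Where on the path does the transition state lie? The transition state comes at 25% of the stretch of the path in which the bonds change.

How high is the barrier? The climb comes out as a barrier in electronic energy above the complex of the two partners at B3LYP-D3(BJ)/def2-SVP in the gas phase that comes to 13.9 kcal/mol. Beside it stands a barrier in electronic energy above the complex of the two partners at ωB97M-V/def2-TZVP//B3LYP-D3(BJ)/def2-SVP in the gas phase that comes to 14.6 kcal/mol.

How far have the bond changes come at the transition state? Judged by how far the bond changes have come at the transition state, 20% on average (under 40% early, over 60% late), the transition state is early; the per cent of the stretch says where it lies on the way, which is another measure. The path runs in one stage.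

Now look once more at C8-C9 and C4-C7. 75% into the stretch of the path in which the bonds change, the electronic energy at B3LYP-D3(BJ)/def2-SVP in the gas phase stands at 33.9 kcal/mol below the complex of the two partners; C8-C9 is 1.96 Å long (bond order 0.76), C4-C7 is 1.78 Å long (0.89). At 75% of that stretch the path is not yet at its end: the energy there lies 51.4 kcal/mol above the minimum at the product end of the path. The calculation finds a reaction energy in electronic energy between the minima at the two ends of the path at B3LYP-D3(BJ)/def2-SVP in the gas phase that comes to -85.3 kcal/mol.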